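`FC(F)c1cc[n:2][c:1]([N:4]=[N+:6]=[N-:5])c1`

I start with what is drawn. The azide group sits on C1, and C1 is the ring carbon right next to the ring nitrogen N2. The difluoromethyl group sits across the ring from N2, two ring bonds away from C1. I write the step down: `FC(F)c1cc[n:2][c:1]([N:4]=[N+:6]=[N-:5])c1>>FC(F)c1cc[n:2]2[n:5][n:6][n:4][c:1]2c1`. The step drawn here, read from left to right, is an azide-tetrazole ring closure. N5 is the far end of the azide, and N2-N5 forms. No bond breaks. The product holds a five-membered ring fused to the pyridine ring.

Now I set down the blind reasoning, before any number. The forecaster reasoned that the azide must bend at N6 as N5 approaches N2. It reasoned that this bending would be the main cost, along with some lost conjugation. The forecaster thought the difluoromethyl group should raise the barrier slightly. The forecaster judged that the new ring would repay the cost of closing, and that the difluoromethyl group would trim that gain. The closed form was expected to end below the open azide.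

I fix the ground rules next: unless something else is named, an energy here is an electronic energy at ωB97M-V/def2-TZVP on geometries from B3LYP-D3(BJ)/def2-SVP in the gas phase, and a barrier is counted from the reactant at its lowest located minimum. So I commit to one number for the climb, and it is a barrier of 20.3 kcal/mol in electronic energy above the reactant at its lowest located minimum at ωB97M-V/def2-TZVP//B3LYP-D3(BJ)/def2-SVP in the gas phase. On that height, the blind forecast of 23.0 kcal/mol for the barrier in electronic energy above the reactant at its lowest located minimum at ωB97M-V/def2-TZVP//B3LYP-D3(BJ)/def2-SVP in the gas phase was 2.7 kcal/mol too high.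

Where does the count begin? The path has a minimum at its own reactant end, and that minimum can serve as a starting point too. From that end I get a barrier of 20.1 kcal/mol in electronic energy above the minimum at the reactant end of the path at ωB97M-V/def2-TZVP//B3LYP-D3(BJ)/def2-SVP in the gas phase.

Next I keep the geometries and swap the method. On the geometries optimised at B3LYP-D3(BJ)/def2-SVP, the saddle point's and those of the minima on both sides, the barrier in electronic energy above the reactant at its lowest located minimum in the gas phase comes to 21.3 kcal/mol at B3LYP-D3(BJ)/def2-SVP, 22.4 kcal/mol at M06-2X/6-31G(d), 21.6 kcal/mol at PBE0-D3(BJ)/def2-SVP, 22.5 kcal/mol at ωB97X-D/def2-SVP and 20.3 kcal/mol at ωB97M-V/def2-TZVP. I take each shift in turn. Going from B3LYP-D3(BJ)/def2-SVP to M06-2X/6-31G(d)//B3LYP-D3(BJ)/def2-SVP, in electronic energy in the gas phase, raises the barrier, counted from the reactant at its lowest located minimum, by 1.2 kcal/mol. Then, going from B3LYP-D3(BJ)/def2-SVP to ωB97X-D/def2-SVP//B3LYP-D3(BJ)/def2-SVP, in electronic energy in the gas phase, raises the barrier, counted from the reactant at its lowest located minimum, by 1.3 kcal/mol. The third comparison is this one: going from B3LYP-D3(BJ)/def2-SVP to PBE0-D3(BJ)/def2-SVP//B3LYP-D3(BJ)/def2-SVP, in electronic energy in the gas phase, moves the barrier, counted from the reactant at its lowest located minimum, by 0.3 kcal/mol, which counts as about the same.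

The surroundings come last. I try one solvent with two models. Going from the gas phase to a conductor-like polarizable continuum model of acetonitrile at B3LYP-D3(BJ)/def2-SVP, in electronic energy, lowers the barrier, counted from the reactant at its lowest located minimum, by 1.7 kcal/mol. Then, going from the gas phase to the SMD (solvation model based on density) continuum model of acetonitrile at B3LYP-D3(BJ)/def2-SVP, in electronic energy, lowers the barrier, counted from the reactant at its lowest located minimum, by 2.5 kcal/mol. I move on to the second solvent. Going from the gas phase to a conductor-like polarizable continuum model of toluene at B3LYP-D3(BJ)/def2-SVP, in electronic energy, moves the barrier, counted from the reactant at its lowest located minimum, by 0.9 kcal/mol, which counts as about the same. Its other model comes next: going from the gas phase to the SMD (solvation model based on density) continuum model of toluene at B3LYP-D3(BJ)/def2-SVP, in electronic energy, lowers the barrier, counted from the reactant at its lowest located minimum, by 1.5 kcal/mol.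

Where does the step lead? The calculation arrives at a reaction energy in electronic energy between the minima at the two ends of the path at ωB97M-V/def2-TZVP//B3LYP-D3(BJ)/def2-SVP in the gas phase that comes to -4.6 kcal/mol. Beside that stands a reaction energy in electronic energy between the minima at the two ends of the path at B3LYP-D3(BJ)/def2-SVP in the gas phase that comes to 1.2 kcal/mol. My final number is a reaction energy in electronic energy between the separate, relaxed molecules of the two sides at ωB97M-V/def2-TZVP//B3LYP-D3(BJ)/def2-SVP in the gas phase that comes to -4.0 kcal/mol. The blind forecast of -4.0 kcal/mol for the reaction energy in electronic energy between the separate, relaxed molecules of the two sides at ωB97M-V/def2-TZVP//B3LYP-D3(BJ)/def2-SVP in the gas phase was exactly right, which counts as a hit.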